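`COC[C@@H:5]1[CH2:2][C:7](=O)[CH2:9]1`

The bonds to look at are C2-C5, C9-C7, C2-C7 and C5-C9, in `COC[C@@H:5]1[CH2:2][C:7](=O)[CH2:9]1>>COC[CH:5]=[CH2:9].O=[C:7]=[CH2:2]`. As drawn, from left to right, this step is a [2+2] cycloreversion of a cyclobutanone to a ketene and an alkene. The reactant, `COC[CH:5]1[CH2:2][C:7](=O)[CH2:9]1`, is a ketone built on a four-membered ring of C5, C2, C7 and C9. C7 is the carbonyl carbon, and C2 and C9 are the methylene carbons on either side of it. C5 is bonded to both of those methylenes and bears one hydrogen and a methoxymethyl side chain. C2-C5 breaks and C9-C7 breaks, on opposite sides of the ring, and two molecules come apart. One is `[CH2:2]=[C:7]=O`: C2-C7 rises to a double bond, and C7 now has double bonds to oxygen and to C2. The other is `[CH2:9]=[CH:5]COC`: C5-C9 rises to a double bond, with C9 as a terminal methylene and the methoxymethyl side chain on C5. Electronic energies in the gas phase, barriers from the reactant at its lowest located minimum; both levels on geometries from B3LYP-D3(BJ)/def2-SVP. The barrier of this step: 50.8 kcal/mol at M06-2X/def2-TZVP; 53.0 kcal/mol at ωB97M-V/def2-TZVP; the move, +2.2 kcal/mol. The class's own record, 44 steps computed alike: a median move of +2.2 kcal/mol, eight of ten from +1.9 kcal/mol to +3.2 kcal/mol: this step lies inside that span. To estimate the barrier at ωB97M-V/def2-TZVP of a next step computed alike, take its barrier at M06-2X/def2-TZVP, add the median of the class and keep 1.0 kcal/mol as allowance; eight of ten or more of the counted steps lay inside. This step itself: 50.8 kcal/mol at M06-2X/def2-TZVP against 53.0 kcal/mol at ωB97M-V/def2-TZVP, 2.2 kcal/mol apart; with the median added 53.0 kcal/mol, 0.0 kcal/mol apart: within the allowance. This step is one of the 44 steps counted.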